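Note to self: read the groups off first. The reactant is `CS[C:2]([O:7][C@@H:9](C(F)(F)F)[CH2:6]C)=[S:8]`. C9 carries a trifluoromethyl group, one hydrogen and O7, and it is the one stereocentre drawn. Next to it stands C6, with a methyl group and two hydrogens, one of them named H6. O7 links C9 to C2, and C2 is a thiocarbonyl carbon: double-bonded to S8 and single-bonded to the sulfur of a methylsulfanyl group. That methylsulfanyl group keeps its bonds. The whole step as drawn: `CS[C:2]([O:7][C@@H:9](C(F)(F)F)[CH2:6]C)=[S:8]>>C/[CH:6]=[CH:9]\C(F)(F)F.CS[C:2](=[O:7])[SH:8]`. As drawn, from left to right, this step is a Chugaev elimination.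

One molecule in, two out. S8 is the atom that picks up the hydrogen: H6-S8 forms and H6-C6 breaks, and H6 ends on sulfur. C9-O7 breaks too, which takes the oxygen off the carbon with the trifluoromethyl group. On the alkene side, C6-C9 rises to a double bond; C6 keeps its methyl group and one hydrogen, C9 keeps its trifluoromethyl group and its hydrogen, and the two groups are drawn cis: `C/[CH:6]=[CH:9]\C(F)(F)F`. On the other side, O7-C2 rises to a double bond and C2-S8 drops to a single bond, leaving S8 bearing the former H6: `CS[C:2](=[O:7])[SH:8]`. At the saddle point the reacting atoms form a ring of six atoms, running S8, H6, C6, C9, O7, C2 and back to S8.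

Geometries from B3LYP-D3(BJ)/def2-SVP; on them electronic energies in the gas phase, barriers from the reactant at its lowest located minimum. -1.5 kcal/mol: by so much this step's barrier moves from B3LYP/def2-SVP, 41.9 kcal/mol, to B3LYP-D3(BJ)/def2-SVP, 40.4 kcal/mol. Its class, 105 steps computed alike, has a median of -0.4 kcal/mol for that change, with eight of ten from -1.7 kcal/mol to +0.7 kcal/mol: this step lies inside that span. The class's median move, -0.4 kcal/mol, is small: what counts on a next step of this class computed alike is the allowance: the barrier at B3LYP/def2-SVP with the median added came within 1.3 kcal/mol of the barrier at B3LYP-D3(BJ)/def2-SVP in eight of ten or more of these steps. For this step the sum is 41.5 kcal/mol and the barrier at B3LYP-D3(BJ)/def2-SVP 40.4 kcal/mol: 1.1 kcal/mol apart, within the allowance; without the median added the miss is 1.5 kcal/mol; this step is one of the 105 steps counted.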